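I begin with what the forecaster had to work with. It saw the two drawn structures, the two bonds that change, the method and the medium. It saw no number at all.

I read the drawing myself. The reactant is `NC(N)=[N+:9]([O-:1])[CH3:4]`. The methyl carbon C4 is bonded to N9, which carries a formal positive charge. O1 is bonded to N9 and carries a formal negative charge. The product is `NC(N)=[N:9][O:1][CH3:4]`. There the methyl carbon is bonded to O1, and no formal charges are drawn. C4-N9 breaks. C4-O1 forms. C4, N9 and O1 make a ring of three atoms at the transition state. The two amino groups stand on the carbon that is double-bonded to N9.

Now the forecaster's reasoning. The forecaster pictured the methyl carbon bridging nitrogen and oxygen, bonded weakly to both. It reasoned that such a shift should be costly, since the old bond would be given up while the new one was only partly made. It thought that a methyl carbon would have no lone pair to help the bridging. The forecaster argued that the amino groups should stabilise the reactant by spreading its positive charge. It reasoned that the same groups would also help the nitrogen at the transition state, which should offset part of the cost. The forecaster concluded that the barrier should be above that of ordinary bimolecular substitutions. For the geometry, the forecaster expected a roughly symmetric bridge in an energy-releasing step. It inferred that the transition state should be central. It expected both changing bonds to be stretched, and it guessed that the carbon-nitrogen distance would be the shorter of the two.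

I turn to the calculation, geometry before energy. The saddle point shows lengths of 1.88 Å for C4-O1 and 1.82 Å for C4-N9 at the transition state. To read the bonding I fix the terms: the charges are IAO charges and the bond orders are of Wiberg's kind, in the IAO basis, at B3LYP-D3(BJ)/def2-SVP on the data set's geometries. The calculation gives a C4-O1 bond order of 0.43 at the transition state and a C4-N9 bond order of 0.48. On the shares of change: C4-O1 has made 41% of its change in bond order, and C4-N9 has made 51% of its change in bond order. On the average: the two forming and breaking bonds have made 46% of their change in bond order on average. The calculation also gives a synchronicity of 0.89 at the transition state. The three ring atoms carry a charge of -0.52 e on O1 at the transition state, a charge of -0.17 e on N9 and a charge of -0.15 e on C4.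

Now I need energies, and a convention: unless something else is named, an energy here is an electronic energy at B3LYP-D3/TZVP in the gas phase, and a barrier is counted from the reactant as the data set optimised it on its own. The saddle point and the energies, at B3LYP-D3/TZVP, come from the RGD1 data set, which assigned the saddle point to this reaction with a trained classifier and reports no path followed from it at a DFT level; ours, on the data set's geometries, are the bond orders and charges, at B3LYP-D3(BJ)/def2-SVP. The calculation gives a barrier of 65.7 kcal/mol in electronic energy at B3LYP-D3/TZVP in the gas phase (above the reactant as the data set optimised it on its own). Between the two sides it gives a -8.5 kcal/mol reaction energy in electronic energy at B3LYP-D3/TZVP in the gas phase (between the molecules of the two sides, each as the data set optimised it on its own). For the way back the calculation gives a reverse barrier in electronic energy at B3LYP-D3/TZVP in the gas phase (above the product as the data set optimised it on its own) that comes to 74.2 kcal/mol.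

I go through the verdicts one at a time. On the position of the saddle point: the blind forecast that the transition state would be central holds: the transition state is central. On the forming bond: the blind forecast of 1.98 Å for C4-O1 at the transition state is 0.10 Å longer than the calculated value and counts as a hit. On the breaking bond: the forecast of 1.92 Å for C4-N9 is 0.10 Å longer than the calculated value and counts as a hit. On the barrier: the blind forecast of 52.0 kcal/mol for the barrier in electronic energy at B3LYP-D3/TZVP in the gas phase (above the reactant as the data set optimised it on its own) lies 13.7 kcal/mol under the calculated value.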